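The forecaster's first thought came from looking at this: `O=C1CCCC2=C1[C@H](c1ccc(F)c(Br)c1)C1=C(O)C[N:6](CCC[CH2:4][Br:5])CC1=N2>>O=C1CCCC2=C1[C@H](c1ccc(F)c(Br)c1)C1=C(O)C[N+:6]3(CCC[CH2:4]3)CC1=N2.[Br-:5]`. The reaction is a ring closure in which an amine displaces bromide from its own chain. What was that thought? The forecaster thought that two neutral ends becoming a cation and an anion would mean charge separating, and it pictured a late transition state with much of that charge on bromine.

Now read the drawing with me. In the reactant, N6 carries a chain of methylene groups that ends at C4, and C4 bears Br5. In the product, N6 and C4 are bonded and bromide stands apart.

What else went into the forecast? The forecaster judged C4 a primary carbon open to attack from the back, and it counted bromide as a good leaving group. A five-membered closure should be the most favorable small ring, although the short tether might bend the angle at C4 slightly away from linear. The forecaster reasoned that N6 would be a somewhat weaker nucleophile, since the enol and imine units beside its ring carbons should withdraw electrons. The enol hydroxyl group and the polar heterocycle might offer bromide some electrostatic help, though a backside departure should limit it. Freezing the chain rotors should cost some free energy. The forecaster weighed these factors and guessed a value for the barrier.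

And the lengths? The forecaster argued that a late transition state would stretch C4-Br5 beyond its normal length, and it expected the forming N6-C4 bond to be fairly advanced but longer than a finished ammonium bond.

Now you can turn to the calculation. Geometries and energies were computed with OrbMol v2, a neural network potential. Barriers are measured from the minimum at the reactant end of the path and given as gas-phase free energy (298 K, 1 atm, low modes after Grimme), where nothing else is named.

How high is the climb? The step comes out with a 28.0 kcal/mol barrier. The blind forecast of 26.0 kcal/mol for the barrier was 2.0 kcal/mol too low. The energy balance of the step is a reaction energy of -3.6 kcal/mol between the minima at the two ends of the path, where the products lie together as an ion pair. Only one starting conformer was followed.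

What about the two bonds? Take the bond to bromine. The calculation has C4-Br5 at 1.95 Å at the reactant end of the path. Against that stands C4-Br5 at 2.53 Å at the transition state. The forecast of 2.55 Å for C4-Br5 was 0.02 Å too long.

The Wiberg bond orders come from GFN2-xTB. The two changing bonds come out with an N6-C4 bond order of 0.35 at the transition state and a C4-Br5 bond order of 0.53.

Now take the bond to nitrogen. The computed structures give N6-C4 at 1.51 Å at the product end of the path. Beside it stands N6-C4 at 1.97 Å at the transition state. The forecast of 2.05 Å for N6-C4 was 0.08 Å too long. The potential was trained to reproduce ωB97M-V/def2-TZVPD results.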